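`N#CC[C:7]1=[CH:9][C@@H:4](c2ccccc2)[N:1]=[N:6][CH2:3]1`

Start with what the drawing shows and nothing more. C4 carries a phenyl group and is bonded to N1. C3 is a plain methylene end, bonded to N6 and to C7. C7 carries a cyanomethyl group and is joined by a double bond to C9. N1 and N6 are joined by a double bond. The reaction is `N#CC[C:7]1=[CH:9][C@@H:4](c2ccccc2)[N:1]=[N:6][CH2:3]1>>N#CC[C:7](/[CH:9]=[CH:4]/c1ccccc1)=[CH2:3].[N:1]#[N:6]`. The step drawn here, read from left to right, is a retro-Diels-Alder loss of dinitrogen from a 3,6-dihydropyridazine to a diene.

The reactant is a six-membered ring. Two of its bonds break, C4-N1 and C3-N6, and N6-N1 leaves as dinitrogen. C9-C7 drops to a single bond, while C4-C9 and C7-C3 each rise to a double bond and N6-N1 rises to a triple bond.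

From these structures the forecaster reasoned that forming free dinitrogen would make the step strongly downhill. The transition state should then sit nearer the reactant than the product. The forecaster argued that any radical or charge character at C4 would spread into the phenyl ring. It expected C4-N1 to run ahead of C3-N6 for that reason. The forecaster judged that both bonds would still break in a single passage with no intermediate. It reasoned that two sigma bonds would have to loosen before any relief arrived, and it expected a barrier from that cost.

None of this is worth anything until it is tested. In the calculation, the level is B3LYP-D3(BJ)/def2-SVP in the gas phase and the energies are given in electronic energy, unless something else is named; a barrier is counted from the minimum at the reactant end of the path. As for the bonds, by bond order is meant the Wiberg bond order in the IAO basis, by charge the IAO charge.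

What do C4-N1 and C3-N6 look like near the start of the stretch? 2% into the stretch of the path in which the bonds change, the electronic energy at B3LYP-D3(BJ)/def2-SVP in the gas phase stands at 2.1 kcal/mol above the minimum at the reactant end of the path; C4-N1 is 1.60 Å long (bond order 0.85), C3-N6 is 1.53 Å long (0.92).

Where on that stretch does the transition state lie? The transition state lies at 28% of the stretch of the path in which the bonds change. The blind forecast that the transition state would be early holds: the two breaking bonds have made 34% of their change in bond order at the transition state, on average: by that measure (under 40% early, over 60% late) it is early; where it lies on the way, in per cent of the stretch, is another measure.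

How high is that transition state? One answer is a barrier of 10.5 kcal/mol in electronic energy above the minimum at the reactant end of the path at ωB97M-V/def2-TZVP//B3LYP-D3(BJ)/def2-SVP in the gas phase. The other is a barrier of 6.4 kcal/mol in electronic energy above the minimum at the reactant end of the path at B3LYP-D3(BJ)/def2-SVP in the gas phase. The blind forecast of 28.0 kcal/mol for the barrier in electronic energy above the minimum at the reactant end of the path at B3LYP-D3(BJ)/def2-SVP in the gas phase came out 21.6 kcal/mol too high.

Do C4-N1 and C3-N6 change together, or one after the other? C4-N1 is half changed at 32% of the stretch of the path in which the bonds change, and C3-N6 is half changed at 42% of that stretch. As to the sequence, the blind forecast that C4-N1 would change before C3-N6 along the path has the numbers leaning its way: they put C4-N1 ahead, though not by enough on every measure for a firm call. On the shape of the path, the forecast that the path would run in one stage holds: along the path the bonds change in one stage.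

And what is left of C4-N1 and C3-N6 beyond the transition state? 51% into the stretch of the path in which the bonds change, the electronic energy at B3LYP-D3(BJ)/def2-SVP in the gas phase stands at 1.1 kcal/mol below the minimum at the reactant end of the path; C4-N1 is 2.14 Å long (bond order 0.24), C3-N6 is 1.95 Å long (0.34). At 51% of that stretch the path is not yet at its end: the energy there lies 36.4 kcal/mol above the minimum at the product end of the path. The step has a -37.5 kcal/mol reaction energy in electronic energy between the minima at the two ends of the path at B3LYP-D3(BJ)/def2-SVP in the gas phase.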